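Question: for the cycloaddition `CO[c:8]1[cH:1][cH:7]o[cH:4]1.C/[CH:9]=[CH:2]/[N+](=O)[O-]>>CO[C:8]1=[CH:1][C@@H:7]2O[C@H:4]1[C@@H:9](C)[C@@H:2]2[N+](=O)[O-]`, how high is the barrier at the level of the geometries, and what do the other levels give for it?

Answer. Begin with the groups around the reacting atoms. In `CO[c:8]1[cH:1][cH:7]o[cH:4]1` the five-membered ring holds one oxygen, and this oxygen is bonded to both C7 and C4. C8 carries the methoxy group and stands next to C4; C1 carries only hydrogen and stands next to C7. In `C/[CH:9]=[CH:2]/[N+](=O)[O-]` the nitro group sits on C2 and the methyl group on C9, and the two groups are drawn trans across the double bond.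

Two bonds form, C7-C2 and C4-C9. The nitro-bearing carbon thus joins the ring carbon remote from the methoxy group, and the methyl-bearing carbon joins the ring carbon beside it. C7-C1 drops to a single bond, C8-C4 drops to a single bond, and C2-C9 drops to a single bond. C1-C8 rises to a double bond, which keeps the methoxy group on an alkene carbon in `CO[C:8]1=[CH:1][C@@H:7]2O[C@H:4]1[C@@H:9](C)[C@@H:2]2[N+](=O)[O-]`. The ring oxygen becomes a bridge between C7 and C4. At the saddle point the reacting atoms form a ring of six atoms, and the approach is endo.

How high is the climb to this saddle point, and what is the energy of the product against the two reactants? A convention comes before any energy: the level is B3LYP-D3(BJ)/def2-SVP in the gas phase and the energies are given in electronic energy, unless something else is named; a barrier is counted from the separated molecules. For the geometry's own level the calculation gives a barrier in electronic energy above the separated molecules at B3LYP-D3(BJ)/def2-SVP in the gas phase that comes to 4.9 kcal/mol. Across the whole step it finds a reaction energy in electronic energy between the separate, relaxed molecules of the two sides at B3LYP-D3(BJ)/def2-SVP in the gas phase that comes to -16.9 kcal/mol.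

What do the remaining levels, as single points, make of the same step? The list of them opens with a barrier in electronic energy above the separated molecules at M06-2X/6-311+G(d,p)//B3LYP-D3(BJ)/def2-SVP in the gas phase that comes to 6.9 kcal/mol. Against the starting value, in electronic energy in the gas phase, the change from B3LYP-D3(BJ)/def2-SVP to M06-2X/6-311+G(d,p)//B3LYP-D3(BJ)/def2-SVP raises the barrier, counted from the separated molecules, by 2.0 kcal/mol. The product side there has a reaction energy in electronic energy between the separate, relaxed molecules of the two sides at M06-2X/6-311+G(d,p)//B3LYP-D3(BJ)/def2-SVP in the gas phase that comes to -21.0 kcal/mol.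

Next comes a barrier in electronic energy above the separated molecules at ωB97X-D/6-311+G(d,p)//B3LYP-D3(BJ)/def2-SVP in the gas phase that comes to 8.9 kcal/mol. In electronic energy in the gas phase, the change from B3LYP-D3(BJ)/def2-SVP to ωB97X-D/6-311+G(d,p)//B3LYP-D3(BJ)/def2-SVP raises the barrier, counted from the separated molecules, by 4.0 kcal/mol. Its companion is a reaction energy in electronic energy between the separate, relaxed molecules of the two sides at ωB97X-D/6-311+G(d,p)//B3LYP-D3(BJ)/def2-SVP in the gas phase that comes to -21.3 kcal/mol.

One further entry remains, with a barrier in electronic energy above the separated molecules at ωB97X-D/def2-TZVP//B3LYP-D3(BJ)/def2-SVP in the gas phase that comes to 11.9 kcal/mol. Beside it stands a reaction energy in electronic energy between the separate, relaxed molecules of the two sides at ωB97X-D/def2-TZVP//B3LYP-D3(BJ)/def2-SVP in the gas phase that comes to -18.2 kcal/mol. In electronic energy in the gas phase, the change from B3LYP-D3(BJ)/def2-SVP to ωB97X-D/def2-TZVP//B3LYP-D3(BJ)/def2-SVP raises the barrier, counted from the separated molecules, by 7.0 kcal/mol.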